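`c12ccccc2C(=O)N(C1=O)c1cc[c:13](c(c1)C)[NH:14][C:17](c1[o:16]ccc1C)=[O:18]`

Begin with a benzene ring fused to an imidazole, whose nitrogen carries a fluorophenyl ring and whose carbon between the nitrogens carries a sulfur. From that sulfur a chain runs through a methyl-bearing carbon to an amide and on to a pyridine ring. This is case A: `Clc1cc(Cl)[c:3]([NH:4][C:5]([C@H](Sc2nc3c(n2-c2ccc(cc2)F)cccc3)C)=[O:1])nc1`. On C5 you find O1 and the methyl-bearing carbon; on N4 you find H4 and C3, a pyridine carbon flanked by the ring nitrogen and a chlorine-bearing carbon.

Now take a pyridone ring, whose nitrogen carries an arm of methylene, amide and a carbon bearing an isopropyl group and a trifluoromethyl ketone. This is case B: `CC(C)[C@H](NC(Cn1c([c:12]([NH:6][C:11](=[O:8])C(=[O:9])O)ccc1)=[O:10])=O)C(C(F)(F)F)=O`. C11 holds O8 and a carboxylic acid with the carbonyl oxygen O9, while N6 holds H6 and the ring carbon C12, whose neighbour is the ring carbonyl with O10.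

Last, take a methylfuran joined through an amide to a benzene ring, which has a methyl group beside C13 and a phthalimide opposite it. This is case C: `c12ccccc2C(=O)N(C1=O)c1cc[c:13](c(c1)C)[NH:14][C:17](c1[o:16]ccc1C)=[O:18]`. C17 holds O18 and a furan carbon bonded to the ring oxygen O16, while N14 holds H14 and C13.

In each the step is a turn about the carbon-nitrogen bond in an N-aryl amide. Where do the figures come from? The source of the structures and energies is the neural network potential OrbMol v2.

What happens at the amide of the chloropyridine? C3 and H4 of case A trade places: C3 is on the side of O1 at the start, H4 at the end. C5-N4 of case A is 1.39 Å at the start, 1.45 Å at the saddle and 1.41 Å at the end.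

What about the pyridone? C12 and H6 of case B trade places: C12 is on the side of O8 at the start, H6 at the end. C11-N6 of case B moves from 1.35 Å through 1.44 Å at the saddle to 1.37 Å. Keep your eye on the hydrogen on N6 as it leaves its oxygen neighbours. At the transition state H6···O9 of case B comes to 2.7 Å; it is 2.2 Å at the start and 3.8 Å at the end. The distance H6···O10 of case B moves from 2.2 Å through 3.6 Å at the transition state to 3.6 Å. A turn about C12-N6 of case B comes with the motion.

And the furan? At the start C13 of case C stands on the side of O18, and at the end H14 does. At the saddle point C17-N14 of case C comes to 1.44 Å; it is 1.37 Å at the start and 1.37 Å at the end. Follow the hydrogen on N14 against the furan oxygen. At the transition state the contact H14···O16 of case C comes to 3.3 Å; it is 2.2 Å at the start and 3.8 Å at the end. A turn about C13-N14 of case C comes with the motion.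

What standard lies behind those figures? The potential was fitted to ωB97M-V in def2-TZVPD. How do the barriers rank? The zero is the starting form, with gas-phase electronic energy. You begin with a climb of 9.7 kcal/mol to the saddle point for case A. Each barrier comes from one starting conformer only. The end of case A lies 7.6 kcal/mol above the start. Turn the pyridone amide and you meet a 20.6 kcal/mol barrier for case B. The step of case B ends 7.8 kcal/mol above its start. The furan amide presents a barrier of 15.0 kcal/mol for case C. Counted from the start, the final form of case C is 3.5 kcal/mol higher. From the lowest barrier to the highest the order is case A, case C, case B. What may you read into that order? These are different molecules, so a gap in barrier need not come from the axis alone. And how far did the search go? A single transition state was computed for each molecule, and others may exist.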